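`C[C:4]#[N+:8][O-:2].COC[C:6]#[CH:7]>>COC[c:6]1[o:2][n:8][c:4](C)[cH:7]1`

`C1CC1[C:4]#[N+:8][O-:2].COC[C:6]#[CH:7]>>COC[c:6]1[o:2][n:8][c:4](C2CC2)[cH:7]1`

Read from left to right, both reactions drawn here are of one class: each is a 1,3-dipolar cycloaddition of a nitrile oxide to an alkyne.

The single change between the two structures is the group on C4 of the nitrile oxide: a methyl group in the methyl member, and in the cyclopropyl member a cyclopropyl group, a ring of three carbons bonded to C4 through one of them. Everything else in the two drawings is identical. In each member the nitrile oxide has a triple bond between C4 and N8, with the positive formal charge on N8 and the negative one on O2, which is singly bonded to N8. The partner in both is methyl propargyl ether, a terminal alkyne whose triple bond joins C6 to C7; C7 carries one hydrogen and C6 a methoxymethyl group. Two bonds form in each reaction: C4-C7 joins the nitrile oxide carbon to the terminal alkyne carbon, and O2-C6 joins the oxygen to the internal one. No bond breaks as drawn. C4-N8 and C7-C6, triple in the reactants, are ring bonds in the products. The varied group is bonded directly to C4, an atom of the new C4-C7 bond. The products are isoxazoles, each with a ring of five atoms running O2, N8, C4, C7, C6: the methyl member gives the isoxazole with methyl on C4, the cyclopropyl member the one with cyclopropyl on C4.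

The zero of both barriers is the separated molecules; no lower barrier is named where the two lie within 1.0 kcal/mol; electronic energy and the gas phase hold for every barrier here; the geometries come from B3LYP-D3(BJ)/def2-SVP for both levels.

At M06-2X/def2-TZVP the calculation gives 15.9 kcal/mol for the methyl member and 15.0 kcal/mol for the cyclopropyl member; with 0.9 kcal/mol between the two, the barriers are too close to call.

At ωB97M-V/def2-TZVP, the methyl member has a barrier of 13.3 kcal/mol and the cyclopropyl member one of 12.1 kcal/mol: the cyclopropyl member has the lower one, by 1.2 kcal/mol.

From M06-2X/def2-TZVP to ωB97M-V/def2-TZVP the methyl member's barrier moves by -2.6 kcal/mol and the cyclopropyl member's by -2.9 kcal/mol; the cyclopropyl member's barrier less the methyl member's makes a gap of -0.9 kcal/mol before the change and of -1.2 kcal/mol after, a move of 0.3 kcal/mol.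

Across 101 counted pairs of 82 reactions in this class, the median size of a barrier's move is 3.0 kcal/mol, that of a gap's move 0.1 kcal/mol; 0.5 kcal/mol or less holds for eight of ten gaps; where the gap is called at M06-2X/def2-TZVP, in 44 pairs, the order holds at ωB97M-V/def2-TZVP in 41, turns in none and is too close to call in 3; this pair is one of those counted.

Should a further pair of this class come up, the gap at ωB97M-V/def2-TZVP is usually found within 0.5 kcal/mol of the gap at M06-2X/def2-TZVP; a single barrier is another matter: its median move, 3.0 kcal/mol, is at least twice the gap's, 0.1 kcal/mol; these numbers are on the change of level alone, not on how true either level is.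

For this pair the gap's move is 0.3 kcal/mol: within the 0.5 kcal/mol of eight in ten; and an order that cannot be called at M06-2X/def2-TZVP is called at ωB97M-V/def2-TZVP: the lower barrier is the cyclopropyl member's.

How often such an estimate holds was counted on some computed cases of the class; for further cases it may hold less often.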